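Can you walk me through this step, `c1c(-c2c3cc[c:4]([Cl:7])nc3nc(c2)N2CCCCC2)cccc1.c1n[n-:5]cc1>>[Cl-:7].c1(-c2c3cc[c:4](-[n:5]4cccn4)nc3nc(c2)N2CCCCC2)ccccc1`?

C4-N5 has to form and Cl7-C4 has to break; those are the two bonds to watch. In kind, the step is an attack of an anionic nucleophile at a halogen-bearing aromatic carbon. Look at C4 as drawn: it is a ring carbon of the fused bicyclic core, it carries Cl7, and one of its ring neighbours is a nitrogen. The phenyl group and the piperidine ring stand on the other ring of the core. N5 is one of the two adjacent nitrogens of the five-membered ring of the pyrazolide, and the formal negative charge is drawn on it. In the product N5 is bonded to C4, and Cl7 appears as chloride.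

That leaves several questions open. How long are the two bonds at the saddle point? Has Cl7-C4 stretched there at all? How far has each bond changed, and which partner gives electrons? How high is the step, and where does it come out?

Take the pictures side by side. In the reactant the computation finds a Cl7-C4 distance of 1.76 Å at the path's start. The saddle point shows a C4-N5 distance of 2.06 Å and Cl7-C4 at 1.78 Å at the transition state. The optimised product has C4-N5 measuring 1.41 Å at the end of the path.

Now for how far each bond has changed. GFN2-xTB yielded charges and Wiberg bond orders. In these terms the saddle point carries a bond order of 0.33 for C4-N5 at the transition state and a bond order of 0.91 for Cl7-C4. As for the electrons, the pyrazolide has given up charge at the saddle point, and the substrate has taken up charge at the transition state.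

Now the energies. OrbMol v2 (a neural network potential) yielded energies and geometries. Gas-phase free energy (1 atm, 298 K, low modes after Grimme) is meant, measured from the complex of the two partners, unless said otherwise. The computed step has a barrier of 17.7 kcal/mol. And where does it come out? The calculation shows a -19.9 kcal/mol reaction energy between the path's two minima, with the products still together as one complex. The barrier rests on one initial conformer. The potential mimics ωB97M-V/def2-TZVPD. To match DFT on like steps, the energy of the saddle point was lowered by three tenths of a kcal/mol.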